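`C[N:7]=[N+:8]=[N-:1].Fc1ccccc1[C:6]#[CH:3]>>C[n:7]1[n:8][n:1][c:6](-c2ccccc2F)[cH:3]1`

`C[N:7]=[N+:8]=[N-:1].c1coc([C:6]#[CH:3])n1>>C[n:7]1[n:8][n:1][c:6](-c2ncco2)[cH:3]1`

The two reactions shown share their class: either one, taken from left to right as drawn, is a 1,3-dipolar cycloaddition of an azide to an alkyne.

Single change: the 2-fluorophenyl member has a 2-fluorophenyl group on C6, the oxazol-2-yl member an oxazol-2-yl group there. Left-hand side of each: two molecules, methyl azide, with the nitrogen chain N7, N8, N1, and a terminal alkyne, with C3 bearing hydrogen and triple-bonded to C6. Right-hand side of each: one molecule, with a five-membered ring of N7, N8, N1, C6 and C3. New on the right for both members: two bonds, N7-C3 and N1-C6, which close the ring. Gone from the left: the triple bond C3-C6, the double bonds N7-N8 and N8-N1, and the formal charges on N8 and N1; these three atom pairs are ring bonds on the right-hand side. The changed group sits directly on C6 on both sides, on an atom whose bonds change: an alkyne carbon on the left, a ring carbon on the right. In the 2-fluorophenyl group the fluorine is on the ring carbon next to the one bonded to C6; in the oxazol-2-yl group the carbon bonded to C6 lies between the ring oxygen and the ring nitrogen.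

The level B3LYP-D3(BJ)/def2-SVP and electronic energy are common to the four reaction energies; structures are not part of the comparison: reactants and products are the gas-phase ones in both media; for both members the reaction energy is taken between the separate, relaxed molecules of the two sides, right-hand side less left-hand side; lower means more negative or less positive, and a lower member is named only where the two differ by more than 1.0 kcal/mol.

In the gas phase, -78.3 kcal/mol is computed as the reaction energy of the 2-fluorophenyl member, -78.3 kcal/mol as that of the oxazol-2-yl member: to the tenth the two values agree, too close to call.

The 2-fluorophenyl member has a reaction energy of -78.9 kcal/mol in a conductor-like polarizable continuum model of acetonitrile, the oxazol-2-yl member one of -80.1 kcal/mol; the two differ by 1.2 kcal/mol, with the oxazol-2-yl member the lower.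

Run the oxazol-2-yl member's reaction forwards and the 2-fluorophenyl member's backwards, on paper: the energy of that exchange is the oxazol-2-yl member's reaction energy less the 2-fluorophenyl member's.

Between the gas phase and the conductor-like model of acetonitrile the shifts in reaction energy are -0.6 kcal/mol for the 2-fluorophenyl member, -1.8 kcal/mol for the oxazol-2-yl member; with its sign, the difference is 0.0 kcal/mol before and -1.2 kcal/mol after the change, 1.2 kcal/mol apart.

For 420 counted pairs from 327 reactions of the class, this change of medium shifts a reaction energy by 1.2 kcal/mol and the difference within a pair by 0.4 kcal/mol, median sizes; in eight pairs out of ten the difference changes by at most 1.0 kcal/mol; of 264 pairs with a lower member in the gas phase, that member is still the lower in the conductor-like model of acetonitrile in 215, the other one in 1, and the call is too close in 48; this pair is one of the pairs counted for the class.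

For a pair of the class that was not counted, take the difference as it stands in the gas phase and use that value in the conductor-like model of acetonitrile: eight pairs out of ten stay within 1.0 kcal/mol; the ranking is kept in 215 of 264 ranked pairs; single reaction energies are shifted at least twice as much, 1.2 kcal/mol against 0.4 kcal/mol in the median; agreement between the two settings is counted; the accuracy of the continuum model is a separate matter.

The rule, applied to this pair, misses by 1.2 kcal/mol, outside the 1.0 kcal/mol allowed; no ranking can be given in the gas phase; in the conductor-like model of acetonitrile the oxazol-2-yl member is the lower.

How often such an estimate holds was counted on some computed cases of the class; for further cases it may hold less often.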